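I start with what is drawn. One partner is `C=[CH:7][CH:5]=O`. C5 is the aldehyde carbon and carries the oxygen. C7 is the carbon next to it, and it carries the terminal methylene through a double bond. The other partner is `N/[CH:1]=[CH:9]\N`. C1 and C9 share a double bond, and each bears an amino group. The product is `C=[CH:7][C@@H:1](N)[C@@H:9](N)[CH:5]=O`.

Now the bookkeeping. C9-C5 forms. C1-C7 forms. C5-C7 breaks. The two carbons of the diamine end up between C5 and C7, so the aldehyde group sits on C9 and the vinyl group on C1. The four reacting atoms C1, C9, C5 and C7 make a ring of four atoms at the transition state.

What would one expect with no number in hand? The forecaster reasoned that the amino groups should make C1 and C9 nucleophilic. It reasoned that C5 should be the site to be attacked, so C9 should reach for C5 as the opening move. The forecaster pictured negative charge gathering on the oxygen and positive charge at C1. It thought that this oxygen would then push the C5-C7 bond out, and that C7 would close onto C1 only afterwards. So the forecaster expected C5-C7 to change before C1-C7. It argued that much of the rearrangement would come after the saddle point, so the path should run in two stages through one barrier. The forecaster judged that the transition state would be central. It expected a cost for breaking a carbon-carbon single bond and separating charge, and it thought that the amino groups and the carbonyl would ease that cost.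

Now I walk the path. Two conventions are needed. On energies, barriers are counted from the complex of the two partners; unless something else is named they are given in electronic energy, in the gas phase, at B3LYP-D3(BJ)/def2-SVP. On the bonds, by bond order is meant the Wiberg bond order in the IAO basis.

I look at the reactant end, at the three distances for the bonds that form or break. In the calculation, at 2% of the stretch of the path in which the bonds change the electronic energy at B3LYP-D3(BJ)/def2-SVP in the gas phase is 8.5 kcal/mol above the complex of the two partners, with C9-C5 at 2.36 Å (bond order 0.14), C1-C7 at 2.76 Å (0.01), C5-C7 at 1.48 Å (1.03).

Next I want the sequence of the two new bonds. Along the path C1-C7 lags behind C9-C5. The breaking bond gets the same question, and along the path C5-C7 lags behind C9-C5. As for the remaining pair, the blind forecast that C5-C7 would change before C1-C7 along the path stays open: the calculation does not settle it.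

Where is the top? The transition state lies at 61% of the stretch of the path in which the bonds change. Regarding its place, the blind forecast that the transition state would be central holds: judged by how far the bond changes have come, the transition state is central.

How high is it? The path's summit amounts to a 45.4 kcal/mol barrier in electronic energy above the complex of the two partners at B3LYP-D3(BJ)/def2-SVP in the gas phase. A second level on the same geometry yields a 48.1 kcal/mol barrier in electronic energy above the complex of the two partners at ωB97M-V/def2-TZVP//B3LYP-D3(BJ)/def2-SVP in the gas phase. On the height, the blind forecast of 30.0 kcal/mol for the barrier in electronic energy above the complex of the two partners at B3LYP-D3(BJ)/def2-SVP in the gas phase lies 15.4 kcal/mol under the calculated value.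

What is the profile like? The blind forecast that the path would run in two stages does not hold: the path runs in one stage.

I finish at the product end, with the eye on C7 and its old and new neighbours. There, at 97% of the stretch of the path in which the bonds change the electronic energy at B3LYP-D3(BJ)/def2-SVP in the gas phase is 10.0 kcal/mol above the complex of the two partners, with C9-C5 at 1.52 Å (bond order 0.95), C1-C7 at 1.65 Å (0.91), C5-C7 at 2.23 Å (0.10).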